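Question: which bonds form when `Clc1ccc([C:5]#[N+:2][S-:7])cc1` meets `CS[C:8]#[CH:9]` to give `CS[c:8]1[c:5](-c2ccc(Cl)cc2)[n:2][s:7][cH:9]1`, and what does the calculation find for the two sides of this step?

C5 of the nitrile sulfide carries a para-chlorophenyl group and is joined by a triple bond to N2, which bears a formal positive charge. N2 is bonded in turn to S7, which bears a formal negative charge and has no further substituent. The alkyne has a methylsulfanyl group on C8, attached through its sulfur, and a single hydrogen on C9, with a triple bond between these two carbons.

The step drawn here, read from left to right, is a 1,3-dipolar cycloaddition of a nitrile sulfide to an alkyne.

The product side is one neutral molecule, an isothiazole, whose five-membered ring holds three carbons, one nitrogen and one sulfur. Two bonds are new. C5-C8 forms between the carbon bearing the chlorophenyl group and the carbon bearing the methylsulfanyl group, and S7-C9 forms between S7 and the carbon bearing the hydrogen. No pair of bonded atoms comes apart: C5-N2 and C8-C9, each drawn triple on the left, stand as ring bonds on the right, and the formal charges on N2 and S7 are gone.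

Reaction energies are differences between the separate, relaxed molecules of the two sides; both levels are run on one set of geometries, from B3LYP-D3(BJ)/def2-SVP; the comparison is of electronic energies in the gas phase. This step's reaction energy reads -79.4 kcal/mol at B3LYP-D3(BJ)/def2-SVP and -85.8 kcal/mol at ωB97M-V/def2-TZVP: a shift of -6.4 kcal/mol. For this class (396 counted steps), the median shift is -6.5 kcal/mol and eight of ten fall between -8.3 kcal/mol and -4.7 kcal/mol; this step is among those counted and lies inside that span. For a further step in this class, its reaction energy at B3LYP-D3(BJ)/def2-SVP less 6.5 kcal/mol stands for the one at ωB97M-V/def2-TZVP, usually to within 1.8 kcal/mol (how far that span reaches from its median); it is the shift's spread that the margin measures: how near either level comes to the true value is another matter. On this step: -79.4 kcal/mol less 6.5 kcal/mol gives -85.9 kcal/mol; the value computed at ωB97M-V/def2-TZVP is -85.8 kcal/mol; the difference, 0.1 kcal/mol, is inside the margin.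

How often such an estimate holds was counted on some computed cases of the class; for further cases it may hold less often.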